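`CS[c:6]1o[cH:5][cH:7][cH:8]1.C1CC1[CH:2]=[O:4]>>CS[C@@:6]12O[C@@H:5]([CH:7]=[CH:8]1)[O:4][C@H:2]2C1CC1`

A furan with a methylthio group beside its ring oxygen meets an aldehyde that bears a cyclopropyl ring. Two bonds form, C6-C2 and C5-O4, and a bicyclic product with a new oxygen bridge results. Is it the aldehyde carbon, of all the reacting atoms, whose charge turns most toward the negative on the way to the transition state?

Of the two molecules, partner A is `CS[c:6]1[cH:8][cH:7][cH:5]o1`, which bears C5, C6, C7 and C8, and partner B is `[O:4]=[CH:2]C1CC1`, which bears C2 and O4. In the computed path, where the path begins, the two partners lie side by side in one complex.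

Reactant end of the path, transition state, product end: in that order, the labelled atoms' IAO charges, at B3LYP-D3(BJ)/def2-SVP, in e: C6 0.02, 0.04, 0.10; C8 -0.21, -0.14, -0.15; C7 -0.20, -0.18, -0.16; C5 0.03, 0.19, 0.26; C2 0.27, 0.13, 0.08; O4 -0.39, -0.47, -0.41.

C2 is the carbonyl carbon of the aldehyde, joined to the cyclopropyl ring and to O4, and on the way to the transition state C2 has become more negative by 0.14 e: the largest such shift among the labelled atoms.

C5 is the furan carbon next to the ring oxygen that bears a hydrogen, the one to which O4 becomes attached, and the largest shift toward positive charge among the labelled atoms on the way to the transition state is C5's: 0.16 e.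

The Wiberg bond orders (IAO basis, at B3LYP-D3(BJ)/def2-SVP) of the bonds that change, again at the reactant end of the path, the transition state and the product end: C6-C2 0.01, 0.54, 0.92; C5-O4 0.00, 0.42, 0.91; C8-C7 1.26, 1.63, 1.90; C6-C8 1.57, 1.18, 0.99; C7-C5 1.64, 1.22, 0.98; C2-O4 1.88, 1.32, 0.94.

In the mode that belongs to the single imaginary frequency of 564i cm-1 at the transition state, C6-C2 has the largest share of the stretching of the two forming bonds: 57%.

The reacting atoms form a ring of six atoms at the transition state, in the endo shape, and both molecules are bent out of their resting form there: to reach its shape at the transition state partner A needs 31.0 kcal/mol of electronic energy and partner B 20.9 kcal/mol at B3LYP-D3(BJ)/def2-SVP in the gas phase: the larger part of the distortion is partner A's. Against this distortion of the furan and the aldehyde the calculation sets an electronic interaction energy of -25.1 kcal/mol between the two distorted partners at the transition state at B3LYP-D3(BJ)/def2-SVP in the gas phase.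

Reactant end of the path, transition state, product end: in that order, the sum of the Wiberg orders of the changing bonds that end at one atom: C2 (C6-C2 and C2-O4): 1.89, 1.86, 1.86, all three within 0.10 of each other; C5 (C5-O4 and C7-C5): 1.64, 1.64, 1.89, the transition state's neither the lowest nor the highest of the three by as much as 0.10.

For the closing of the two new bonds between furan and aldehyde the calculation finds a barrier of 27.8 kcal/mol in electronic energy above the separated molecules at ωB97M-V/def2-TZVP//B3LYP-D3(BJ)/def2-SVP in the gas phase.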